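`C[C:4](=O)[O:8]/[CH:2]=[N:5]/c1ccccc1>>C[C:4](=O)[N:5](c1ccccc1)[CH:2]=[O:8]`

`C[C:4](=O)[O:8]/[CH:2]=[N:5]/c1cccc(C(F)(F)F)c1>>C[C:4](=O)[N:5](c1cccc(C(F)(F)F)c1)[CH:2]=[O:8]`

The two reactions shown share their class: either one, taken from left to right as drawn, is a Mumm rearrangement.

Same in both: one molecule on the left-hand side, one molecule on the right-hand side, and the same four labelled atoms carrying the change, C2, C4, N5 and O8. Left-hand side, for the phenyl member and the 3-(trifluoromethyl)phenyl member alike: an acetyl group, with C4 as its carbonyl carbon, is joined through O8 to C2. C2 carries one hydrogen and is doubly bonded to N5, and N5 carries the aryl ring. Right-hand side: N5 has three carbon neighbours, namely C4 of the acetyl group, C2 and the ring carbon, and C2 with O8 makes a formyl group. Bond bookkeeping, told once for both: N5-C4 forms and O8-C4 breaks. C2-O8 rises to a double bond, and C2-N5 drops to a single bond. The one group that differs between the members is the aryl group on N5: a plain phenyl ring in the phenyl member, a phenyl ring bearing a trifluoromethyl group in the 3-(trifluoromethyl)phenyl member. On both sides of each reaction that aryl group sits directly on N5, an atom whose bonds change. The trifluoromethyl group itself sits off the reacting atoms, on the ring carbon meta to the ring carbon bonded to N5.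

Two reaction energies within 1.0 kcal/mol of each other are too close to call; otherwise the more negative one is named as the lower; the structures of reactants and products were optimised once, at B3LYP-D3(BJ)/def2-SVP, and both levels use them; either member's reaction energy is a difference between the reactant and the product, each at its lowest located minimum: right-hand side less left-hand side; the reaction energies compared are electronic ones, for the gas phase.

At M06-2X/def2-TZVP the phenyl member shows a reaction energy of -15.0 kcal/mol, the 3-(trifluoromethyl)phenyl member one of -9.7 kcal/mol: the phenyl member is lower in reaction energy by 5.3 kcal/mol.

The phenyl member has a reaction energy of -16.4 kcal/mol at ωB97M-V/def2-TZVP, the 3-(trifluoromethyl)phenyl member one of -11.1 kcal/mol; the phenyl member's reaction energy is the lower of the two, by 5.3 kcal/mol.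

Run the 3-(trifluoromethyl)phenyl member's reaction forwards and the phenyl member's backwards, on paper: the energy of that exchange is the 3-(trifluoromethyl)phenyl member's reaction energy less the phenyl member's.

The shifts from M06-2X/def2-TZVP to ωB97M-V/def2-TZVP are -1.4 kcal/mol (the phenyl member) and -1.4 kcal/mol (the 3-(trifluoromethyl)phenyl member): the difference stays at +5.3 kcal/mol, the same to the tenth.

The count for this class covers 136 pairs built from 109 reactions: one reaction energy shifts by 0.3 kcal/mol and a pair's difference by 0.2 kcal/mol (median sizes); in eight pairs out of ten the difference changes by 1.0 kcal/mol at most; ranking is possible at M06-2X/def2-TZVP for 103 pairs: at ωB97M-V/def2-TZVP the ranking comes out the same in 102, opposite in none, too close to call in 1; this pair is part of that count.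

For a pair of the class that was not counted, estimate the difference at ωB97M-V/def2-TZVP by the one at M06-2X/def2-TZVP; eight times out of ten the two lie within 1.0 kcal/mol; of the 103 ranked pairs the ranking survives in 102; for a single reaction energy the median shift is 0.3 kcal/mol, above the difference's 0.2 kcal/mol yet under two times that; the 1.0 kcal/mol reflects how the differences scatter, not how accurate either level is.

In this pair the difference is the same to the tenth at both settings, within the rule's 1.0 kcal/mol; the phenyl member stays the lower member, at M06-2X/def2-TZVP and at ωB97M-V/def2-TZVP.

How often such an estimate holds was counted on some computed cases of the class; for further cases it may hold less often.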